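On the diene `FC(F)(F)/[CH:2]=[CH:7]/[CH:5]=[CH2:1]` a trifluoromethyl group sits on C2, one end of the conjugated chain, and C1 at the other end is a methylene end with no substituent. The inner carbons are C7 and C5. In the aldehyde `Fc1ccc(C[CH:6]=[O:3])cc1` the carbonyl carbon C6 carries a hydrogen and a methylene link to a fluorinated benzene ring. The step as drawn is `FC(F)(F)/[CH:2]=[CH:7]/[CH:5]=[CH2:1].Fc1ccc(C[CH:6]=[O:3])cc1>>Fc1ccc(C[C@H:6]2[C@@H:2](C(F)(F)F)[CH:7]=[CH:5][CH2:1][O:3]2)cc1`. C2-C6 and C1-O3 are the two bonds that form. C7-C5 rises to a double bond, C2-C7 and C5-C1 drop to single bonds, and C6-O3 drops to a single bond. The product holds a six-membered ring that contains O3. As drawn, from left to right, this step is a hetero-Diels-Alder reaction of a diene with a heterodienophile. At the transition state the reacting atoms form a ring of six atoms, in the endo arrangement.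

The forecaster reasoned that the trifluoromethyl group on C2 would pull electron density from the diene and lower its nucleophilicity toward the carbonyl carbon. The benzyl-type arm should do little to activate the aldehyde. Without a Lewis acid a carbonyl partner should be sluggish. The endo arrangement was expected to add some contact between the arm on C6 and the diene backbone. The forecaster concluded that the barrier would lie above that of an all-carbon counterpart. The forecaster reasoned that trading the carbonyl pi bond and one carbon-carbon double bond for two new single bonds should release energy. It expected less release than in an all-carbon case, because a carbonyl pi bond should be strong and the ring should carry some eclipsing from its neighbouring substituents.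

Now the barrier itself. Here the level is ωB97M-V/def2-TZVP//B3LYP-D3(BJ)/def2-SVP in the gas phase, energies are told in electronic energy and a barrier is measured from the separated molecules, save where something else is named. The calculation gives a 22.8 kcal/mol barrier at ωB97M-V/def2-TZVP//B3LYP-D3(BJ)/def2-SVP in the gas phase, in electronic energy, above the separated molecules. The blind forecast of 29.0 kcal/mol for the barrier in electronic energy above the separated molecules at ωB97M-V/def2-TZVP//B3LYP-D3(BJ)/def2-SVP in the gas phase was 6.2 kcal/mol too high. A second starting point offers a 28.4 kcal/mol barrier at ωB97M-V/def2-TZVP//B3LYP-D3(BJ)/def2-SVP in the gas phase, in electronic energy, above the complex of the two partners. The same question can be put at the level of the geometries. Counted from the complex of the two partners the barrier in electronic energy at B3LYP-D3(BJ)/def2-SVP in the gas phase is 8.9 kcal/mol higher than counted from the separated molecules. Keep basis-set superposition in mind: with a double-zeta basis, partners that sit close use each other's basis functions, so the complex and the saddle point both come out a few kcal/mol too low relative to the separated molecules. The next variable is the level of theory, on unchanged geometries. On the geometries optimised at B3LYP-D3(BJ)/def2-SVP, the saddle point's and those of the minima on both sides, the barrier in electronic energy above the separated molecules in the gas phase comes to 15.1 kcal/mol at B3LYP-D3(BJ)/def2-SVP, 27.6 kcal/mol at B3LYP/6-31G(d), 17.3 kcal/mol at M06-2X/6-31G(d), 18.4 kcal/mol at ωB97X-D/def2-SVP and 22.8 kcal/mol at ωB97M-V/def2-TZVP. Each comparison then takes the geometry's own level as its reference. Set against B3LYP-D3(BJ)/def2-SVP, B3LYP/6-31G(d)//B3LYP-D3(BJ)/def2-SVP raises the barrier, counted from the separated molecules, by 12.5 kcal/mol; both barriers are in electronic energy in the gas phase. In the second comparison, set against B3LYP-D3(BJ)/def2-SVP, M06-2X/6-31G(d)//B3LYP-D3(BJ)/def2-SVP raises the barrier, counted from the separated molecules, by 2.2 kcal/mol; both barriers are in electronic energy in the gas phase. The third comparison has the same form: set against B3LYP-D3(BJ)/def2-SVP, ωB97X-D/def2-SVP//B3LYP-D3(BJ)/def2-SVP raises the barrier, counted from the separated molecules, by 3.3 kcal/mol; both barriers are in electronic energy in the gas phase.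

Continuum models of solvent enter last. Going from the gas phase to a conductor-like polarizable continuum model of acetonitrile at B3LYP-D3(BJ)/def2-SVP, in electronic energy, raises the barrier, counted from the separated molecules, by 2.7 kcal/mol, and going from the gas phase to the SMD (solvation model based on density) continuum model of acetonitrile at B3LYP-D3(BJ)/def2-SVP, in electronic energy, raises the barrier, counted from the separated molecules, by 2.7 kcal/mol. The second solvent is treated in the same two ways. Going from the gas phase to a conductor-like polarizable continuum model of toluene at B3LYP-D3(BJ)/def2-SVP, in electronic energy, raises the barrier, counted from the separated molecules, by 1.5 kcal/mol, while going from the gas phase to the SMD (solvation model based on density) continuum model of toluene at B3LYP-D3(BJ)/def2-SVP, in electronic energy, raises the barrier, counted from the separated molecules, by 2.2 kcal/mol.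

Where the step leads comes last. The path ends with a -17.6 kcal/mol reaction energy at ωB97M-V/def2-TZVP//B3LYP-D3(BJ)/def2-SVP in the gas phase, in electronic energy, between the minima at the two ends of the path. The geometry's own level gives a -15.9 kcal/mol reaction energy at B3LYP-D3(BJ)/def2-SVP in the gas phase, in electronic energy, between the minima at the two ends of the path. The step also shows a -26.4 kcal/mol reaction energy at ωB97M-V/def2-TZVP//B3LYP-D3(BJ)/def2-SVP in the gas phase, in electronic energy, between the separate, relaxed molecules of the two sides. The blind forecast of -19.0 kcal/mol for the reaction energy in electronic energy between the separate, relaxed molecules of the two sides at ωB97M-V/def2-TZVP//B3LYP-D3(BJ)/def2-SVP in the gas phase was 7.4 kcal/mol too high.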